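Which bonds have to be made and which broken in `C[C:5]#[N+:6][O-:8].C[C:7](c1ncco1)=[S:1]>>C[C:5]1=[N:6][O:8][C@:7](C)(c2ncco2)[S:1]1`? As drawn, from left to right, this step is a 1,3-dipolar cycloaddition of a nitrile oxide to a thiocarbonyl group. Two bonds form, C5-S1 and O8-C7, and no bond breaks outright. What are you looking at on the left? The first molecule, `C[C:5]#[N+:6][O-:8]`, is the nitrile oxide: a chain of C5, N6 and O8, with a methyl group on C5, a triple bond C5-N6, a formal plus charge on N6 and a formal minus charge on O8. Its partner, `C[C:7](=[S:1])c1ncco1`, is the thiocarbonyl compound: C7 carries a double bond to S1, a methyl group and an oxazole ring, attached through the ring carbon that lies between the ring's nitrogen and oxygen. And on the right? The one product, `C[C:5]1=[N:6][O:8][C@:7](C)(c2ncco2)[S:1]1`, is a five-membered ring of one oxygen, one nitrogen, one sulfur and two carbons, and it carries no formal charges. In it, S1-C7 drops to a single bond, and C5-N6 is a double bond. What does C7 bear on the product side? Four different groups: O8, S1, the methyl group and the oxazole ring, and the drawing fixes one configuration there.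

Each reaction energy is taken between the separate, relaxed molecules of the two sides; the two levels differ in how the energy is computed, not in the structures: the geometries are those of B3LYP-D3(BJ)/def2-SVP; all energies are electronic energies in the gas phase. For this step the calculation gives a reaction energy of -35.2 kcal/mol at B3LYP-D3(BJ)/def2-SVP and of -44.0 kcal/mol at ωB97M-V/def2-TZVP: the reaction energy shifts by -8.8 kcal/mol. Within the class, over 71 counted steps, the median shift is -7.5 kcal/mol, with eight of ten between -9.4 kcal/mol and -6.5 kcal/mol; this step, one of those counted, lies inside that span. For a further step of this class, the class's rule gives that step's reaction energy at ωB97M-V/def2-TZVP as the one at B3LYP-D3(BJ)/def2-SVP less 7.5 kcal/mol, allowing 1.9 kcal/mol (how far that span reaches from its median); the margin tells how well the one level can stand in for the other in this class, not how accurate either is. This step by the rule: -35.2 kcal/mol less 7.5 kcal/mol comes to -42.7 kcal/mol; the calculation at ωB97M-V/def2-TZVP has -44.0 kcal/mol; the difference, 1.3 kcal/mol, is inside the margin.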